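`CO[CH2:9][C@@H:3](C)[CH2:8][OH:7]`

The ring of atoms in which the bonds change runs through H9, C9, C3, C8, O7 and H7 at the saddle point of `CO[CH2:9][C@@H:3](C)[CH2:8][OH:7]>>CO/[CH:9]=[CH:3]\C.[O:7]=[CH2:8].[H][H]`. In this step, as in every member of its class, a hydrogen-hydrogen bond forms, a carbon-carbon bond breaks, a carbon-hydrogen bond breaks, a hydrogen-oxygen bond breaks, a carbon-carbon single bond becomes a double bond and a carbon-oxygen single bond becomes a double bond; the members are steps that start from one molecule, all from two public data sets and recomputed here. The sorting looks at the changing bonds and at which of them share an atom, at nothing beyond in the molecule; the members hold up to 8 non-hydrogen atoms.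

What is the starting molecule? It is a saturated alcohol built on a chain of three carbons. C8 is a methylene carbon that carries the hydroxyl oxygen O7, and O7 carries H7. C3, the middle carbon of the chain, is a stereocentre: it carries C8, C9, a methyl group and one hydrogen. C9 is a methylene carbon that carries H9, a second hydrogen and the oxygen of a methoxy group.

Which bonds change? C9-H9 breaks and O7-H7 breaks, and H9-H7 forms as a new bond between these two hydrogens. C3-C8 breaks, which parts the chain between its middle carbon and the carbon bearing the hydroxyl group. C9-C3 rises to a double bond, and C8-O7 rises to a double bond.

What is new in the products? One molecule becomes three. C9 now bears the methoxy group and one hydrogen, C3 bears the methyl group and one hydrogen, and as drawn these two groups stand on the same side of the new double bond. C8 and O7 make up formaldehyde, and H9 and H7 make up dihydrogen.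

In this class one molecule passes through the saddle point; level, geometries and harmonic frequencies: B3LYP-D3(BJ)/def2-SVP, gas phase; both barriers count from the minimum at the reactant end of the path. The zero-point energy is the vibrational energy left at absolute zero; the saddle point's share less the starting point's is added to the electronic barrier. The electronic barrier of this step, 78.0 kcal/mol, becomes 70.7 kcal/mol with zero-point energy: the correction amounts to -7.3 kcal/mol. The class is counted over 41 steps: their median correction is -7.3 kcal/mol, and four in five of them fall between -8.4 kcal/mol and -6.2 kcal/mol; the step told here lies inside that range. On a further step of the class take 7.3 kcal/mol off the electronic barrier and keep a margin of 1.1 kcal/mol: that held in at least four of five counted steps. On this step the rule predicts 70.7 kcal/mol, the calculation finds 70.7 kcal/mol, 0.0 kcal/mol away, inside the margin. On the same geometries the more reliable ωB97M-V/def2-TZVP gives this step an electronic barrier of 87.6 kcal/mol.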